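`C/[C:5](N)=[N:9]\[C:3](N)=[CH:4]\C`

What has to be made and what has to be broken among C3-C5, C4-N9, C3-C4 and C5-N9 in `C/[C:5](N)=[N:9]\[C:3](N)=[CH:4]\C>>C[C:5]1(N)[N:9]2[C:3]1(N)[CH:4]2C`? This step is classed by the bonds that change in it: a carbon-carbon bond forms, a carbon-nitrogen bond forms, a carbon-carbon double bond becomes a single bond and a carbon-nitrogen double bond becomes a single bond; the other members are steps that start from one molecule, taken from a public data set and computed anew, that share this pattern. In the steps of one class the same bonds change and the same ones share an atom; the members have at most 9 non-hydrogen atoms.

C3-C5 and C4-N9 are the two bonds you have to make, and as drawn no bond breaks. What do you start from? One open-chain molecule, with the atoms C5, N9, C3 and C4 in a row. C5 carries a methyl group and an amino group, and it is double-bonded to N9. N9 carries no further group and is single-bonded to C3. C3 carries an amino group and is double-bonded to C4. C4 carries a hydrogen and a methyl group. What changes along that row? C3-C5 forms between the two amino-bearing carbons, and C4-N9 forms between the two ends of the remaining stretch of chain. C5-N9 drops to a single bond, and C3-C4 drops to a single bond. What is new in the product? Two three-membered rings, one of C3, C5 and N9, the other of C3, C4 and N9, sharing C3-N9. N9 now bears three carbons, and C3 and C5 each bear an amino group and no double bond.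

Measured from the minimum at the reactant end of the path, the two barriers share one level, B3LYP-D3(BJ)/def2-SVP in the gas phase, which also gave geometries and harmonic frequencies; in this class one molecule passes through the saddle point. The zero-point energy is the vibrational energy left at absolute zero; the saddle point's share less the starting point's is added to the electronic barrier. With zero-point energy the barrier of this step reads 77.1 kcal/mol, in electronic energy 78.9 kcal/mol: they differ by the correction, -1.8 kcal/mol. The class is counted over 77 steps: their median correction is -1.9 kcal/mol, and four in five of them fall between -2.8 kcal/mol and -0.5 kcal/mol; the step told here lies inside that range. A margin of 1.4 kcal/mol around the electronic barrier less 1.9 kcal/mol took in at least four in five of these steps: keep it for a further step. Here: 77.0 kcal/mol with the median correction, 77.1 kcal/mol by the calculation: 0.1 kcal/mol apart, inside the margin.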